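Let us start at the reactant end of the path, where every bond in both molecules is still as drawn. Here is the step, with the reacting atoms labelled: `C[N+:5](=[CH2:7])[N-:6]C(=O)C(F)(F)F.N#CC[CH:3]=[CH2:4]>>C[N:5]1[CH2:7][CH2:4][C@@H:3](CC#N)[N:6]1C(=O)C(F)(F)F`. As drawn, from left to right, this step is a 1,3-dipolar cycloaddition of an azomethine imine to an alkene.

Take the left-hand molecule, `[CH2:7]=[N+:5](C)[N-:6]C(=O)C(F)(F)F`, and walk along its chain of atoms with me. C7 is a methylene carbon, joined by a double bond to N5. N5 carries a methyl group and a formal positive charge, and it is bonded to N6. N6 carries the formal negative charge and is bonded to a carbonyl carbon, and that carbonyl carbon bears the trifluoromethyl group. Now you turn to the other molecule, `[CH2:4]=[CH:3]CC#N`. Its double bond joins C3 to the terminal carbon C4, and C3 bears the cyanomethyl group. You now have two reacting ends on each molecule: C7 and N6 on the left, C4 and C3 on the other side.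

Match those ends for yourself against the drawn product, `C[N:5]1[CH2:7][CH2:4][C@@H:3](CC#N)[N:6]1C(=O)C(F)(F)F`. Two bonds form in this step. C7-C4 joins the methylene carbon of the left-hand molecule to the terminal carbon of the other, and N6-C3 joins the negatively charged nitrogen to the carbon that bears the cyanomethyl group. C7-N5 drops to a single bond. C4-C3 drops to a single bond. In the drawn product you count five atoms in the ring, two nitrogens and three carbons, and neither nitrogen carries a formal charge any more. N5 keeps its methyl group and N6 keeps its carbonyl group. The path we walk is the endo one, with cyanomethyl as the reference group.

Two conventions come in here. By bond order is meant the Wiberg bond order in the IAO basis. Also, unless something else is named, an energy here is an electronic energy at B3LYP-D3(BJ)/def2-SVP in the gas phase and a barrier is counted from the complex of the two partners. The path runs in one stage.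

Where does the transition state lie? The transition state lies at 44% of the stretch of the path in which the bonds change. Look at C7-C4 and N6-C3: the point at 44% of the stretch of the path in which the bonds change has an electronic energy at B3LYP-D3(BJ)/def2-SVP in the gas phase of 10.5 kcal/mol above the complex of the two partners, with 2.13 Å for C7-C4 (bond order 0.41), 2.32 Å for N6-C3 (0.26).

How high is that climb? The calculation gives a barrier of 10.5 kcal/mol above the complex of the two partners, in electronic energy at B3LYP-D3(BJ)/def2-SVP in the gas phase. Beside it stands a barrier of 16.3 kcal/mol above the complex of the two partners, in electronic energy at ωB97M-V/def2-TZVP//B3LYP-D3(BJ)/def2-SVP in the gas phase.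

How far have the two forming bonds come at the transition state? The two forming bonds have made 34% of their change in bond order at the transition state, on average: by that measure (under 40% early, over 60% late) it is early; where it lies on the way, in per cent of the stretch, is another measure.

What do C7-C4 and N6-C3 look like at the close of the stretch? The point at 100% of the stretch of the path in which the bonds change has an electronic energy at B3LYP-D3(BJ)/def2-SVP in the gas phase of 24.9 kcal/mol below the complex of the two partners, with 1.55 Å for C7-C4 (bond order 0.98), 1.64 Å for N6-C3 (0.87). At 100% of that stretch the path is not yet at its end: the energy there lies 9.9 kcal/mol above the minimum at the product end of the path. The step has a reaction energy that comes to -34.8 kcal/mol between the minima at the two ends of the path, in electronic energy at B3LYP-D3(BJ)/def2-SVP in the gas phase.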